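In `Brc1ccc(/C=C2/C(N([CH:3]C)C(S2)=S)=O)cc1.C([CH:7]=[CH2:6])(OC)=O>>C1(/C(=C/c2ccc(cc2)Br)SC(N1[C@@H:3](C)[CH2:6][CH:7]C(OC)=O)=S)=O`, C3 carries a methyl group, a hydrogen and a ring nitrogen. That nitrogen belongs to a five-membered ring, where it stands between a carbonyl carbon and a carbon double-bonded to sulfur. The same ring contains a sulfur atom and a carbon with an exocyclic carbon-carbon double bond, whose outer carbon bears a bromophenyl group. On the other partner, C6 is the methylene end of the alkene, and its neighbour C7 carries a hydrogen and the ester group. In kind, the step is an addition of a carbon radical to an alkene that bears an acceptor group. One bond forms, C3-C6, and C6-C7 becomes single. In the product, C7 bears the ester group and the unpaired electron.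

The drawings leave the geometry of the transition state open. How far apart are C3 and C6 there, and how long is the alkene bond? The computed structure shows C3-C6 measuring 2.24 Å at the saddle point, beside C6-C7 measuring 1.36 Å at the saddle point. For comparison, the alkene bond appears with C6-C7 of length 1.33 Å at the start of the path. The other side of the step shows a C3-C6 distance of 1.55 Å at the end of the path and C6-C7 measuring 1.48 Å in the path's last minimum.

Two energetic questions remain: how high is the barrier, and where does the step finish? Throughout, numbers mean gas-phase electronic energy, measured from the complex of the two partners. Geometries and energies rest on the neural network potential OrbMol v2. The computation shows a 6.8 kcal/mol barrier. For the step as a whole, it gives a reaction energy of -21.5 kcal/mol, between the path's two minima. Just one starting arrangement and conformer of the partners was followed. The potential was trained to match ωB97M-V/def2-TZVPD.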